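I begin with what the forecaster had in front of it. It had the drawn reaction, `[H]/[N:10]=[C:2](N)/[C:7](C)=[CH:4]\[NH:1][CH3:6]>>C[C:7](=[C:2](N)[NH2:10])[CH:4]1[NH:1][CH2:6]1`, with the list of bonds that change, the level and the medium. It had no number of the calculation, neither an energy nor a distance.

I read the structures for myself. In the reactant `[H]/[N:10]=[C:2](N)/[C:7](C)=[CH:4]\[NH:1][CH3:6]` the chain starts at the imine nitrogen N10 and runs to C2, which bears an amino group. C2 is joined to C7, which bears a methyl group. C7 is double-bonded to C4. C4 carries N1, and N1 carries the methyl carbon C6, with H6 as one of its hydrogens. The product `C[C:7](=[C:2](N)[NH2:10])[CH:4]1[CH2:6][NH:1]1` has a three-membered ring. That ring holds C4, N1 and C6. Two bonds form: C4-C6 and N10-H6. One bond breaks: C6-H6. C2-N10 drops to a single bond, C2-C7 rises to a double bond, and C4-C7 drops to a single bond. So H6 moves from C6 to N10, and C6 closes onto C4.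

Now the forecast. The forecaster reasoned that H6 must leave a methyl carbon, which it mistook for unactivated although that carbon is α to the nitrogen N1, and that a nitrogen lone pair must abstract the hydrogen. The forecaster thought that this carbon would pay a price for becoming a corner of a three-membered ring. It reasoned that part of the conjugation of the reactant would be given up, and that the double bond would end in a less favourable position. The forecaster expected the step to be markedly uphill. It concluded that the transition state should resemble the product and be late. It expected the carbon-hydrogen bond to be substantially broken and the nitrogen-hydrogen bond to be well advanced. It guessed a length for each of these two bonds, and a figure for the barrier as well.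

I take the energies next. The level is ωB97M-V/def2-TZVP//B3LYP-D3(BJ)/def2-SVP in the gas phase and the energies are given in electronic energy, unless something else is named; a barrier is counted from the minimum at the reactant end of the path. I start with the two ends of the path, where the calculation has a reaction energy of 29.4 kcal/mol in electronic energy between the minima at the two ends of the path at ωB97M-V/def2-TZVP//B3LYP-D3(BJ)/def2-SVP in the gas phase. How high is the climb between them? The computed answer is a barrier in electronic energy above the minimum at the reactant end of the path at ωB97M-V/def2-TZVP//B3LYP-D3(BJ)/def2-SVP in the gas phase that comes to 75.7 kcal/mol. The blind forecast of 50.0 kcal/mol for the barrier in electronic energy above the minimum at the reactant end of the path at ωB97M-V/def2-TZVP//B3LYP-D3(BJ)/def2-SVP in the gas phase came out 25.7 kcal/mol too low.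

Now I go to the geometry, and I take the bond that breaks. For this bond the optimised structures have C6-H6 at 1.11 Å at the reactant end of the path and C6-H6 at 1.64 Å at the transition state. The forecast of 1.40 Å for C6-H6 came out 0.24 Å too short.

The same hydrogen is bound to nitrogen in the product, and that bond is N10-H6. For this bond the calculation has N10-H6 at 1.01 Å at the product end of the path and N10-H6 at 1.14 Å at the transition state. On that distance, the forecast of 1.25 Å for N10-H6 came out 0.11 Å too long.

The third bond is the one that closes the ring. C4-C6 forms at C4, the carbon that keeps N1. Its computed distances are C4-C6 at 2.06 Å and C4-C6 at 1.49 Å at the product end of the path.

Distances alone give me one measure, and I want charges and bond orders too. The bond orders are of Wiberg's kind, in the IAO basis and the charges are IAO charges, at B3LYP-D3(BJ)/def2-SVP. For the carbon that gives up H6, I set a charge of -0.27 e on C6 at the reactant end of the path beside a charge of -0.41 e on C6 at the transition state. For the travelling hydrogen, I set a charge of 0.12 e on H6 at the reactant end of the path beside a charge of 0.22 e on H6 at the transition state. The receiving nitrogen shows a charge of -0.56 e on N10 at the reactant end of the path and a charge of -0.47 e on N10 at the transition state.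

Now the bond orders of the saddle point. The two bonds to the travelling hydrogen appear as C6-H6 with a bond order of 0.26 and N10-H6 with a bond order of 0.64. The ring bond stands beside them as C4-C6 with a bond order of 0.37. Along the chain I read C2-N10 with a bond order of 1.33, C2-C7 with a bond order of 1.27 and C4-C7 with a bond order of 1.45. The bond from the ring nitrogen to its carbon appears as C4-N1 with a bond order of 1.04.

How far has each bond come? For the bond that breaks, C6-H6 has made 72% of its change in bond order. For the bond that forms to nitrogen, N10-H6 has made 70% of its change in bond order. For the ring bond, C4-C6 has made 38% of its change in bond order. Along the path the bonds change in one stage, and the calculation gives a synchronicity of 0.81 at the transition state. On average the three forming and breaking bonds stand at 60% of their change in bond order at the transition state. On the look of the transition state, the blind forecast that the transition state would be late does not hold: the transition state is central.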